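What sits on the reacting atoms? The drawing has to answer that: `O=C(C(F)(F)F)[C:4]1=[CH:2][C@H:7]2O[C@@H:1]1[CH:5]=[CH:9]2>>O=C(C(F)(F)F)[c:4]1[cH:2][cH:7]o[cH:1]1.[CH:9]#[CH:5]`. C2-C4 is a drawn double bond, and the trifluoroacetyl group sits on C4. C1 and C7 each carry one hydrogen and are linked through the ring oxygen. C5 and C9 also carry one hydrogen each and no other group. C1-C5 and C7-C9 break, and C5 and C9 leave as acetylene.

As drawn, from left to right, this step is a retro-Diels-Alder loss of an alkyne from a 7-oxanorbornadiene to a furan.

What could be concluded before any calculation? The forecaster reasoned that the aromatic furan would stand against the loss of two carbon-carbon sigma bonds in exchange for two pi bonds. It expected the reaction to be slightly uphill in electronic energy. The forecaster thought the furan taking shape at the saddle point should ease the barrier. It also expected the unactivated alkyne to work against that ease.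

A sceptic first asks what any figure counts. Here the terms are these: energies are given in electronic energy at ωB97M-V/def2-TZVP//B3LYP-D3(BJ)/def2-SVP in the gas phase, unless something else is named, and a barrier is counted from the reactant at its lowest located minimum.

How high is the saddle point? The calculation finds a barrier of 41.2 kcal/mol in electronic energy above the reactant at its lowest located minimum at ωB97M-V/def2-TZVP//B3LYP-D3(BJ)/def2-SVP in the gas phase. For this climb, the blind forecast of 36.0 kcal/mol for the barrier in electronic energy above the reactant at its lowest located minimum at ωB97M-V/def2-TZVP//B3LYP-D3(BJ)/def2-SVP in the gas phase came out 5.2 kcal/mol too low.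

Is a bare electronic figure the only one to quote? Vibrations enter next, and the zero-point correction comes as a barrier of 37.9 kcal/mol in electronic energy with zero-point energy above the reactant at its lowest located minimum at ωB97M-V/def2-TZVP//B3LYP-D3(BJ)/def2-SVP in the gas phase. The thermal step brings a barrier of 38.6 kcal/mol in enthalpy above the reactant at its lowest located minimum at ωB97M-V/def2-TZVP//B3LYP-D3(BJ)/def2-SVP in the gas phase. The free energy stands as a barrier of 37.4 kcal/mol in free energy (harmonic, 1 atm) above the reactant at its lowest located minimum at ωB97M-V/def2-TZVP//B3LYP-D3(BJ)/def2-SVP in the gas phase. What do the low modes do to it? Their treatment yields a barrier of 37.5 kcal/mol in free energy (low modes after Grimme, 1 atm) above the reactant at its lowest located minimum at ωB97M-V/def2-TZVP//B3LYP-D3(BJ)/def2-SVP in the gas phase.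

One convention remains open. The standard state of a free energy tells at which pressure or concentration each species is counted, and a dissolved species is usually counted at a fixed molar concentration. On that footing the harmonic treatment yields a barrier of 37.4 kcal/mol in free energy (harmonic, 1 M) above the reactant at its lowest located minimum at ωB97M-V/def2-TZVP//B3LYP-D3(BJ)/def2-SVP in the gas phase. The low-mode treatment has a barrier of 37.5 kcal/mol in free energy (low modes after Grimme, 1 M) above the reactant at its lowest located minimum at ωB97M-V/def2-TZVP//B3LYP-D3(BJ)/def2-SVP in the gas phase.

Does the starting point of the count need checking as well? The path has a reactant-side minimum of its own. Measured from there, the calculation has a barrier of 41.2 kcal/mol in electronic energy above the minimum at the reactant end of the path at ωB97M-V/def2-TZVP//B3LYP-D3(BJ)/def2-SVP in the gas phase.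

Where does the step lead? The path has a reaction energy of 12.4 kcal/mol in electronic energy between the minima at the two ends of the path at ωB97M-V/def2-TZVP//B3LYP-D3(BJ)/def2-SVP in the gas phase. The same path has a reaction energy of 9.0 kcal/mol in electronic energy between the minima at the two ends of the path at B3LYP-D3(BJ)/def2-SVP in the gas phase. The separated species have a reaction energy of 15.5 kcal/mol in electronic energy between the separate, relaxed molecules of the two sides at ωB97M-V/def2-TZVP//B3LYP-D3(BJ)/def2-SVP in the gas phase. The blind forecast of 5.0 kcal/mol for the reaction energy in electronic energy between the separate, relaxed molecules of the two sides at ωB97M-V/def2-TZVP//B3LYP-D3(BJ)/def2-SVP in the gas phase came out 10.5 kcal/mol too low.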